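We start with what the drawing gives us: `Br[C:6]([CH:7]=[CH2:4])=[CH2:2].FC[CH:5]=[O:1]>>FC[C@@H:5]1[CH2:4][CH:7]=[C:6](Br)[CH2:2][O:1]1`. Here the diene `[CH2:4]=[CH:7][C:6](=[CH2:2])Br` meets the aldehyde `[O:1]=[CH:5]CF`. Bromine sits on C6. C6 is bonded to C2 and to C7, and C2 is one of the atoms that gains a bond. Two bonds form: C4-C5 and C2-O1. C7-C6 rises to a double bond, C2-C6, C4-C7 and C5-O1 drop to single bonds, and the product ring holds six atoms.

Now we change one group. In `[CH2:4]=[CH:7][C:6](=[CH2:2])S(=O)(=O)c1ccccc1` the phenylsulfonyl group stands on that same C6, and the aldehyde stays as it was. The change sits next to a reacting atom, C2, and C6 itself forms neither new bond.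

What should that do? The forecaster reasoned that the diene would give electrons to the carbonyl here. To the forecaster, bromine would leave the diene roughly neutral. It expected the phenylsulfonyl group to pull density out of the diene and to slow the cycloaddition. It expected the bromo member to have the lower barrier, and it guessed a definite gap between the two.

Unless the sentence names something else, read every energy as electronic energy at ωB97M-V/def2-TZVP on geometries from B3LYP-D3(BJ)/def2-SVP in the gas phase and every barrier as measured from the separated molecules. The members are compared by their exo transition states, and the endo ones are left out. The blind forecast that the bromo member would have the lower barrier does not hold: the barrier in electronic energy above the separated molecules at ωB97M-V/def2-TZVP//B3LYP-D3(BJ)/def2-SVP in the gas phase for the phenylsulfonyl member, 19.9 kcal/mol, is lower than that for the bromo member, 25.3 kcal/mol. As for the size, the blind forecast of 3.0 kcal/mol for the gap by which the bromo member would lie below the other, both barriers taken in electronic energy above the separated molecules at ωB97M-V/def2-TZVP//B3LYP-D3(BJ)/def2-SVP in the gas phase, came out 8.4 kcal/mol too large. Member against member, the barrier in electronic energy above the separated molecules at ωB97M-V/def2-TZVP//B3LYP-D3(BJ)/def2-SVP in the gas phase of the phenylsulfonyl member lies 5.4 kcal/mol below that of the bromo member.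

Now we go to the transition states. C2 is the neighbour of C6, and the bond to ask about now is C2-O1. In the optimised structures, C2-O1 at the transition state of the bromo member, 2.04 Å, is longer than that bond at the transition state of the phenylsulfonyl member, 2.00 Å. At the other end of the diene we ask about C4-C5, and the calculation has 2.07 Å for C4-C5 and 2.04 Å for C2-O1 at the transition state of the bromo member, against 2.08 Å for C4-C5 and 2.00 Å for C2-O1 at the transition state of the phenylsulfonyl member.

By bond order is meant the Wiberg bond order in the IAO basis, at B3LYP-D3(BJ)/def2-SVP. How far have the two forming bonds come, and how evenly? The two members are about the same in the C4-C5 distance, the mean share of their change in bond order that the two forming bonds have made and the synchronicity, all at the transition state. Along the path, the transition state is central in both members.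

Where does the step end? The reaction energy in electronic energy between the separate, relaxed molecules of the two sides at ωB97M-V/def2-TZVP//B3LYP-D3(BJ)/def2-SVP in the gas phase for the phenylsulfonyl member, -33.7 kcal/mol, is lower than that for the bromo member, -30.8 kcal/mol.

We close by setting the two barriers beside each other once again: the barrier in electronic energy above the separated molecules at B3LYP-D3(BJ)/def2-SVP in the gas phase for the phenylsulfonyl member, 13.7 kcal/mol, is lower than that for the bromo member, 19.2 kcal/mol.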